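`[F:3][C:4][F:8].CC(C)(c1ccc(C(F)(F)F)cc1)[C:6]#[CH:5]`

The bonds to be made are C4-C5 and C4-C6, and the reaction as drawn is `[F:3][C:4][F:8].CC(C)(c1ccc(C(F)(F)F)cc1)[C:6]#[CH:5]>>CC(C)(c1ccc(C(F)(F)F)cc1)[C:6]1=[CH:5][C@@:4]1([F:3])[F:8]`.

The step drawn here, read from left to right, is an addition of a singlet carbene to an alkyne (a cyclopropene forms).

What does each molecule bring to the step? The carbene `[F:3][C:4][F:8]` is a single carbon, C4, bonded to the two fluorine atoms F3 and F8 and to nothing else. The alkyne `[CH:5]#[C:6]C(C)(C)c1ccc(C(F)(F)F)cc1` has its triple bond between C5 and C6, at the end of the molecule: C5 carries one hydrogen, and C6 carries the side chain.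

What is that side chain? The carbon attached to C6 bears two methyl groups and a benzene ring and carries no hydrogen. The benzene ring has a trifluoromethyl group para to that carbon.

What does the drawing make of the reacting atoms? C4 is bonded to both ends of the former triple bond, and C4, C5 and C6 make up the three-membered ring of the product `CC(C)([C:6]1=[CH:5][C:4]1([F:3])[F:8])c1ccc(C(F)(F)F)cc1`. C5-C6, drawn triple in the alkyne, is drawn double in this ring.

How many neighbours does each reacting carbon have at the end? C4 goes from two neighbours to four, all joined by single bonds. C5 and C6 each go from two neighbours to three.

Barriers are heights above the separated molecules; all barriers rest on electronic energies from B3LYP-D3(BJ)/def2-SVP; a solvent model enters by single points alone, on the geometries optimised in the gas phase. This step has a barrier of 4.1 kcal/mol in the gas phase and one of 4.8 kcal/mol in a conductor-like polarizable continuum model of toluene: a change of +0.7 kcal/mol. Looking at all 101 counted steps of this class, the same change of medium shifts the barrier by +0.7 kcal/mol in the median, and by +0.5 kcal/mol to +1.0 kcal/mol in eight of ten; this step, itself counted, lies within that span. For a further step that belongs to this class, the barrier in the gas phase plus 0.7 kcal/mol serves as the estimate of the one in the conductor-like model of toluene, the margin being 0.3 kcal/mol, the farthest that the span runs from its median; the margin is as wide as the shift scatters in the class and says nothing of a model's accuracy. For the step at hand, 4.1 kcal/mol plus 0.7 kcal/mol gives 4.8 kcal/mol, the very value computed in the conductor-like model of toluene, to the tenth; with nothing added the gap would be 0.7 kcal/mol. On the same geometries the more reliable ωB97M-V/def2-TZVP gives this step a gas-phase barrier of 11.4 kcal/mol.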